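`[H]/[N:1]=[C:5](\N(C)N)[CH:3](O)[C:6]#N`

Four atoms make up the ring in which the bonds change at the saddle point: N1, C5, C3 and C6. What do the drawn structures say about them? In the reactant `[H]/[N:1]=[C:5](\N(C)N)[CH:3](O)[C:6]#N` the imine nitrogen N1 is doubly bonded to C5. C5 carries the methylhydrazine nitrogen and is joined to C3. C3 bears the hydroxyl group and the cyano carbon C6. In the product `CN(N)/[C:5]([NH:1][C:6]#N)=[CH:3]\O` the cyano group stands on nitrogen. N1-C6 forms and C3-C6 breaks, all in the same step. In the drawing C5-N1 drops to a single bond, and C3-C5 rises to a double bond. The cyano group moves from carbon to nitrogen, and the hydrogen on N1 stays where it is.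

What has to be fixed before any height is quoted? A barrier is a barrier at some level, counted from some zero. The convention comes now: what follows is electronic energy at B3LYP-D3(BJ)/def2-SVP in the gas phase wherever nothing else is named, with each barrier counted from the minimum at the reactant end of the path.

How high is the passage through this ring at the level that found the structures? The optimised saddle point stands for a 54.4 kcal/mol barrier in electronic energy above the minimum at the reactant end of the path at B3LYP-D3(BJ)/def2-SVP in the gas phase. And where does the product minimum lie? The two ends of the path are separated by a 6.3 kcal/mol reaction energy in electronic energy between the minima at the two ends of the path at B3LYP-D3(BJ)/def2-SVP in the gas phase.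

What remains when the dispersion correction is left out of the name and the basis set is kept? A single point then yields a 53.7 kcal/mol barrier in electronic energy above the minimum at the reactant end of the path at B3LYP/def2-SVP//B3LYP-D3(BJ)/def2-SVP in the gas phase. As for the difference, going from B3LYP-D3(BJ)/def2-SVP to B3LYP/def2-SVP//B3LYP-D3(BJ)/def2-SVP, in electronic energy in the gas phase, moves the barrier, counted from the minimum at the reactant end of the path, by 0.7 kcal/mol, which counts as about the same. The end points here give a 6.2 kcal/mol reaction energy in electronic energy between the minima at the two ends of the path at B3LYP/def2-SVP//B3LYP-D3(BJ)/def2-SVP in the gas phase.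

What does the remaining level, with another functional and another basis set, make of the same structures? The calculation returns a 58.2 kcal/mol barrier in electronic energy above the minimum at the reactant end of the path at M06-2X/def2-TZVP//B3LYP-D3(BJ)/def2-SVP in the gas phase, alongside an 8.2 kcal/mol reaction energy in electronic energy between the minima at the two ends of the path at M06-2X/def2-TZVP//B3LYP-D3(BJ)/def2-SVP in the gas phase. Set against the starting value, going from B3LYP-D3(BJ)/def2-SVP to M06-2X/def2-TZVP//B3LYP-D3(BJ)/def2-SVP, in electronic energy in the gas phase, raises the barrier, counted from the minimum at the reactant end of the path, by 3.8 kcal/mol.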